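Let me look at what is drawn before anything else. I have two molecules. The small one is `[CH:9]#[N+:5][NH-:8]`. It is a chain of three heavy atoms. C9 sits at one end and carries one hydrogen. N5 sits in the middle with a formal positive charge. N8 sits at the other end with one hydrogen and a formal negative charge. Nothing else hangs on this chain. The large one is `COc1cccc(C[C:7]#[CH:3])c1`. Its reacting part is the triple bond between C7 and C3. C3 is the terminal carbon and carries one hydrogen. C7 carries a methylene group. That methylene links it to a benzene ring, and the ring bears a methoxy group in the meta position.

Now the fork. Both ends of the chain must bond to the alkyne, and there are two ways to lay one across the other. Each product is a five-membered ring with two neighbouring nitrogens. The path called substituted carbon at carbon is this one: `[CH:9]#[N+:5][NH-:8].COc1cccc(C[C:7]#[CH:3])c1>>COc1cccc(C[c:7]2[cH:9][n:5][nH:8][cH:3]2)c1`. Here C9-C7 forms and N8-C3 forms, giving `COc1cccc(Cc2cn[nH]c2)c1`. The path called substituted carbon at nitrogen is this one: `[CH:9]#[N+:5][NH-:8].COc1cccc(C[C:7]#[CH:3])c1>>COc1cccc(C[c:7]2[nH:8][n:5][cH:9][cH:3]2)c1`. Here C9-C3 forms and N8-C7 forms, giving `COc1cccc(Cc2ccn[nH]2)c1`. Two bonds form on each path. The atoms are the same, and the pairing is what differs.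

What would the structures alone suggest? The forecaster reasoned that the electronic match of the two ends would decide the matter. It reasoned that N8 would be the nucleophilic end and that C9 would be the electrophilic end. It reasoned that mild donation from the substituent on C7 would polarize the triple bond. That should leave C3 as the nucleophilic carbon and C7 as the better site for a nucleophile. The forecaster expected that the pairing of C9 with C3 and of N8 with C7 would have the lower barrier. The forecaster argued that the other path would join like ends and would pay an extra price for that mismatch.

Energies are given in electronic energy at ωB97M-V/def2-TZVP//B3LYP-D3(BJ)/def2-SVP in the gas phase and a barrier is counted from the separated molecules, unless something else is named. The blind forecast that the substituted carbon at nitrogen path would have the lower barrier does not hold: the barrier in electronic energy above the separated molecules at ωB97M-V/def2-TZVP//B3LYP-D3(BJ)/def2-SVP in the gas phase on the substituted carbon at carbon path, 8.2 kcal/mol, and that on the substituted carbon at nitrogen path, 7.6 kcal/mol, are about the same.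

Now I walk each path to its transition state. The reacting atoms form a ring of five atoms there, on both paths. I need a measure of how far each new bond has come. Bond orders are Wiberg bond orders in the IAO basis, at B3LYP-D3(BJ)/def2-SVP.

I take substituted carbon at carbon. C9-C7 has made 18% of its change in bond order at the transition state of the substituted carbon at carbon path, and N8-C3 has made 17% of its change in bond order. C9-C7 and N8-C3 are about equally far along at the transition state of the substituted carbon at carbon path.

I move to substituted carbon at nitrogen. C9-C3 has made 18% of its change in bond order at the transition state of the substituted carbon at nitrogen path, and N8-C7 has made 15% of its change in bond order. C9-C3 and N8-C7 are about equally far along at the transition state of the substituted carbon at nitrogen path.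

Where do these saddle points sit on the way to the products? The transition state is early in both paths.

I return to the two barriers and commit to the gap. The barrier in electronic energy above the separated molecules at ωB97M-V/def2-TZVP//B3LYP-D3(BJ)/def2-SVP in the gas phase of the substituted carbon at nitrogen path and that of the substituted carbon at carbon path lie 0.6 kcal/mol apart, which counts as about the same. The substituted carbon at nitrogen path and the substituted carbon at carbon path lie too close to name a winner.

How do the two transition states compare in bond making? The mean share of their change in bond order that the two forming bonds have made at the transition state of the substituted carbon at carbon path, 18%, and that at the transition state of the substituted carbon at nitrogen path, 17%, are about the same. How evenly do the forming bonds share the change on each path? The synchronicity at the transition state of the substituted carbon at carbon path, 0.97, is larger than that at the transition state of the substituted carbon at nitrogen path, 0.89.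

Then I turn to the products. The two rings carry the same group in different positions. The reaction energy in electronic energy between the separate, relaxed molecules of the two sides at ωB97M-V/def2-TZVP//B3LYP-D3(BJ)/def2-SVP in the gas phase on the substituted carbon at nitrogen path, -112.6 kcal/mol, is lower than that on the substituted carbon at carbon path, -110.1 kcal/mol.

One last check on the two barriers. The barrier in electronic energy above the separated molecules at B3LYP-D3(BJ)/def2-SVP in the gas phase on the substituted carbon at nitrogen path, 4.2 kcal/mol, is lower than that on the substituted carbon at carbon path, 5.4 kcal/mol.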